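How do two hydrogens get from this six-membered ring onto the alkyne, and what does the calculation say about the way they go?

Good question, and we can take it slowly. Begin at the reactant end of the path, with the two molecules exactly as they are drawn. Here is the whole reaction, with labels on the reacting atoms: `COC(=O)[C:4]1=[CH:1][CH:7]=[C:12](C)[CH2:9][CH2:13]1.[CH:3]#[CH:2]>>COC(=O)[c:4]1[cH:1][cH:7][c:12](C)[cH:9][cH:13]1.[CH2:3]=[CH2:2]`. As drawn, from left to right, this step is a transfer of two hydrogens from a cyclohexadiene to an alkyne, drawn as one step.

Read the left side atom by atom. The ring of `COC(=O)[C:4]1=[CH:1][CH:7]=[C:12](C)[CH2:9][CH2:13]1` has six carbons: C4, C1, C7, C12, C9 and C13, in that order around the ring. C4 carries the ester group and C12 carries a methyl group. The bonds C4-C1 and C7-C12 are drawn double. C9 and C13 are neighbours in the ring, and each of them carries two hydrogens. One hydrogen on each matters here: H9 on C9 and H13 on C13. The partner, `[CH:3]#[CH:2]`, consists of C3 and C2 joined by a triple bond, with one hydrogen on each carbon.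

Now read the right side, where `COC(=O)[c:4]1[cH:1][cH:7][c:12](C)[cH:9][cH:13]1` and `[CH2:3]=[CH2:2]` stand. The former H9 is now bonded to C3 and the former H13 to C2. The ring keeps its six carbons, and the ester and methyl groups stay on C4 and C12. So the list of changes can be read straight off the drawing: H9-C9 and C13-H13 break, H9-C3 and H13-C2 form.

We need two conventions for the walk along the path. Here the level is B3LYP-D3(BJ)/def2-SVP in the gas phase, energies are told in electronic energy and a barrier is measured from the complex of the two partners, save where something else is named. The bond orders are of Wiberg's kind, in the IAO basis and the charges are IAO charges.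

Where on the path does the transition state lie? The transition state comes at 49% of the stretch of the path in which the bonds change. The atoms to look at now are H9 and H13, with their bonds to C9, C13, C3 and C2. 49% of the way along the stretch of the path in which the bonds change, the electronic energy at B3LYP-D3(BJ)/def2-SVP in the gas phase lies 28.1 kcal/mol above the complex of the two partners; H9-C3 measures 1.51 Å (bond order 0.32), H13-C2 measures 1.50 Å (0.32), H9-C9 measures 1.26 Å (0.60), C13-H13 measures 1.25 Å (0.60).

How high is the barrier? The calculation finds a 28.1 kcal/mol barrier above the complex of the two partners, in electronic energy at B3LYP-D3(BJ)/def2-SVP in the gas phase. Beside it stands a 37.0 kcal/mol barrier above the complex of the two partners, in electronic energy at ωB97M-V/def2-TZVP//B3LYP-D3(BJ)/def2-SVP in the gas phase.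

How far have the four bonds come, judged as a group? Early or late is judged here by the bond orders: on average the four forming and breaking bonds have come 34% of their way at the transition state (early under 40%, late over 60%), which makes it early; the place on the way, in per cent of the stretch, is a second measure.

And do the bonds change together or one after the other? Along the path H9-C3 and H13-C2 change together, and along the path H9-C9 and C13-H13 change together. The path runs in one stage.

Now go on along the path and stay with H9-C3, H13-C2, H9-C9 and C13-H13. 97% of the way along the stretch of the path in which the bonds change, the electronic energy at B3LYP-D3(BJ)/def2-SVP in the gas phase lies 27.9 kcal/mol below the complex of the two partners; H9-C3 measures 1.09 Å (bond order 0.90), H13-C2 measures 1.08 Å (0.89), H9-C9 measures 1.85 Å (0.05), C13-H13 measures 1.81 Å (0.05).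

The point at 97% of that stretch is not the path's end: its energy stands 22.6 kcal/mol above the minimum at the product end of the path. For the step as a whole, the calculation has a reaction energy of -50.5 kcal/mol between the minima at the two ends of the path, in electronic energy at B3LYP-D3(BJ)/def2-SVP in the gas phase.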